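The groups on the reacting atoms can be read straight from the drawn reaction: `C[C:8](=[O:2])[C:1](c1cccnc1)=[C:5]=[O:4].FC(F)(F)[CH:7]=[O:10]>>C[C:8]1=[C:1](c2cccnc2)[C:5](=[O:4])[O:10][C@@H:7](C(F)(F)F)[O:2]1`. As drawn, from left to right, this step is a [4+2] cycloaddition of an alpha-oxoketene with a carbonyl compound to a 1,3-dioxin-4-one. Three neighbours surround C1 in the alpha-oxoketene. One is a pyridine ring, attached through a ring carbon that is separated from the ring nitrogen by one further carbon. The second is C8, the carbonyl carbon of an acetyl group, which bears a methyl group and O2. The third is C5, double-bonded to C1 and to O4 and carrying no further substituent. Along the chain from O2 through C8 and C1 to C5, the bonds run double, single, double. The carbonyl compound is trifluoroacetaldehyde, in which C7 bears one hydrogen and a trifluoromethyl group and is double-bonded to O10.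

Two bonds form, O2-C7 and C5-O10, and each joins an atom of one partner to an atom of the other. Within the chain, O2-C8 drops to a single bond, C8-C1 rises to a double bond, and C1-C5 drops to a single bond. In the aldehyde, C7-O10 drops to a single bond. The product holds a new six-membered ring in which O2 and O10 are joined through C7, a stereocentre as drawn that bears these two oxygens, the hydrogen and the trifluoromethyl group. C5 is now a ring carbonyl carbon bearing O4, O10 and C1, and the C8-C1 double bond carries the methyl group and the pyridine ring.

Barriers from the complex of the two partners, in electronic energy, in the gas phase, on geometries optimised at B3LYP-D3(BJ)/def2-SVP. From the separated molecules this step's barrier at M06-2X/def2-TZVP reads 6.5 kcal/mol; they first bind to a complex 5.5 kcal/mol below them, and from that complex the barriers here are counted. This step's barrier is 12.0 kcal/mol at M06-2X/def2-TZVP and 10.5 kcal/mol at ωB97M-V/def2-TZVP: it moves by -1.5 kcal/mol. In its class, 248 steps computed alike, the same change comes to -1.1 kcal/mol in the median and to between -1.5 kcal/mol and -0.7 kcal/mol in eight of ten: this step lies at the lower edge of that span. For a next step of this class computed alike: add the class's median to the barrier at M06-2X/def2-TZVP and allow for 0.4 kcal/mol: in eight of ten or more of these steps the sum lay that near the barrier at ωB97M-V/def2-TZVP. For this step the sum is 10.9 kcal/mol and the barrier at ωB97M-V/def2-TZVP 10.5 kcal/mol: 0.4 kcal/mol apart, within the allowance; taken as it is, the barrier at M06-2X/def2-TZVP misses that at ωB97M-V/def2-TZVP by 1.5 kcal/mol; this step is one of the 248 steps counted.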